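Which bonds have to be made and broken in `COC(=O)Oc1cccc(-[n:6]2[n:7][n:2][c:5](C)[n:9]2)c1>>COC(=O)Oc1cccc([N-:6][N+:9]#[C:5]C)c1.[N:7]#[N:2]`? C5-N2 and N6-N7 break, and no new bond forms between atoms that start unbonded. The step drawn here, read from left to right, is a loss of dinitrogen from a 2,5-disubstituted tetrazole to a nitrile imine. Start with the reactant, `COC(=O)Oc1cccc(-[n:6]2[n:7][n:2][c:5](C)[n:9]2)c1`. What do you see? You see a five-membered ring of four nitrogens and one carbon. Walk round it by the labels: N6, N7, N2, C5, N9, and back to N6. N6 carries the benzene ring, C5 carries a methyl group, and N7, N2 and N9 carry no substituent. On the benzene ring, meta to the carbon that bears N6, an oxygen links the ring to a carbonyl carbon, and that carbonyl carbon bears a methoxy group. This methyl carbonate group lies outside the bonds that change, and you can leave it aside. Now cut the ring. With C5-N2 and N6-N7 broken, the pair N7 and N2 leaves as a separate molecule, `[N:7]#[N:2]`, where N7-N2 is drawn as a triple bond. One reactant has given two products. What is the other one? It is an open chain, `C[C:5]#[N+:9][N-:6]c1cccc(OC(=O)OC)c1`. What is new in it? C5-N9 is drawn as a triple bond, and C5 keeps its methyl group. N9 stays bonded to N6 and now bears a formal positive charge, while N6, still on the benzene ring, bears a formal negative charge. The chain therefore runs from the methyl group through C5, N9 and N6 to the benzene ring, and it is neutral as drawn. The geometries come from B3LYP-D3(BJ)/def2-SVP; the barriers, electronic energies in the gas phase, count from the reactant at its lowest located minimum. This step's barrier is 38.4 kcal/mol at B3LYP/def2-SVP and 38.5 kcal/mol at B3LYP-D3(BJ)/def2-SVP: it moves by +0.1 kcal/mol. Its class, 171 steps computed alike, has a median of -0.1 kcal/mol for that change, with eight of ten from -0.6 kcal/mol to +0.2 kcal/mol: this step lies inside that span. Between B3LYP/def2-SVP and B3LYP-D3(BJ)/def2-SVP the class's median move is small, -0.1 kcal/mol: on a next step of this class computed alike it is the allowance that counts: 0.5 kcal/mol around the barrier at B3LYP/def2-SVP with the median added, as in eight of ten or more of these steps. On this step itself 38.4 kcal/mol with the median added gives 38.3 kcal/mol, 0.2 kcal/mol from the 38.5 kcal/mol at B3LYP-D3(BJ)/def2-SVP: within that allowance; with nothing added the two barriers lie 0.1 kcal/mol apart; this step is itself among the 171 steps counted.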